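How high is the barrier when this acetate loses acetic acid, and where does the moving hydrogen sit at the transition state?

Let us begin with what the forecaster could see, and what it could not. It saw the structures, the bonds that change, the level and the medium, and it saw no number of the calculation. The step lay before it like this: `c1c(cc(Cl)c2c1c(c(C(O)=O)cn2[CH2:7][C@@H:6]([O:2][C:1](=[O:9])C)Cn1cc(nc1)[N+](=O)[O-])=O)Cl>>[C:1]([OH:9])(C)=[O:2].[O-][N+](c1ncn(C/[CH:6]=[CH:7]\n2cc(c(=O)c3c2c(Cl)cc(c3)Cl)C(O)=O)c1)=O`.

The drawing shows a loss of acetic acid from an acetate.

Read the reactant first. C1 carries a methyl group, the carbonyl oxygen O9 and O2, and O2 links C1 to C6. C6 also bears a methylene on the nitro-substituted five-membered ring. C7 carries H7 and the ring nitrogen of the bicyclic part, which holds two chlorines and a carboxylic acid group. Between reactant and products, O9-H7 forms, while O2-C6 and C7-H7 break. C1-O9 drops to a single bond, C1-O2 becomes double, and C6-C7 turns into a double bond.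

The forecaster pictured a cyclic transition state in which O9 takes H7 from C7. It reasoned that the hard part should be stretching the carbon-oxygen bond with ion-pair character. The forecaster thought that a secondary C6 should help. It argued that the electron-poor ring on the methylene should disfavour positive charge at C6. The forecaster reasoned that the nitrogen on C7 should make H7 more acidic, and that the developing alkene should gain conjugation with that nitrogen. It judged that these effects would partly cancel. It concluded that the net effect should be a small lowering of the barrier. For the hydrogen, the forecaster reasoned that the acidified H7 and the basic, charge-rich O9 should push H7 slightly toward O9, past the point of equal sharing. From that it guessed one length for C7-H7 and one for O9-H7.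

Now to the numbers.

Behind the energies and structures stands the neural network potential OrbMol v2. The potential aims to copy ωB97M-V/def2-TZVPD. Each electronic energy carries a correction from a small network taught on similar steps at the potential's target DFT level.

The measure is gas-phase free energy (low modes after Grimme, at 298 K and 1 atm), from the path's first minimum.

For the height of this step, the calculation returns a 46.1 kcal/mol barrier. The blind guess of 43.0 kcal/mol for the barrier turned out 3.1 kcal/mol too low. The same step carries an energy change of 8.4 kcal/mol between the two end minima, with the products still together as one complex. The barrier is that of a single starting conformer.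

Now the bonds. The Wiberg bond orders were taken from GFN2-xTB. The bond to the leaving oxygen has O2-C6 at 1.43 Å at the start of the path and O2-C6 measuring 1.88 Å in the transition structure. The same bond carries an O2-C6 bond order of 0.41. The optimised structure also has a C1-O9 bond order of 1.41, a C1-O2 bond order of 1.45 and a C6-C7 bond order of 1.35.

The hydrogen on C7 comes next, with C7-H7 of length 1.09 Å at the path's reactant end. The same bond shows a C7-H7 bond order of 0.38 in the transition structure and C7-H7 measuring 1.40 Å at the saddle point. The forecast of 1.33 Å for C7-H7 ended up 0.07 Å too short.

On the oxygen side, the computed structures have an O9-H7 distance of 0.97 Å in the path's last minimum. The saddle point shows an O9-H7 bond order of 0.44 in the transition structure and O9-H7 measuring 1.22 Å in the transition state. The forecast of 1.28 Å for O9-H7 ended up 0.06 Å too long. Thermal terms come from the uncorrected potential.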